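`c1csc([C:5]#[N+:7][O-:3])c1.CCC[C:6]#[N:1]`

A thiophene ring sits on C5 of `c1csc([C:5]#[N+:7][O-:3])c1`. C5 is triply bonded to N7, N7 bears a formal positive charge, and O3 on N7 bears a formal negative charge. O3 is an end atom, bonded to N7 alone. A propyl chain sits on C6 of `CCC[C:6]#[N:1]`, and C6 is triply bonded to N1. N1 is likewise an end atom and carries no other group.

The reaction as drawn is `c1csc([C:5]#[N+:7][O-:3])c1.CCC[C:6]#[N:1]>>CCC[c:6]1[o:3][n:7][c:5](-c2cccs2)[n:1]1`. The product `CCC[c:6]1[n:1][c:5](-c2cccs2)[n:7][o:3]1` keeps both groups: the thiophene ring stays on C5 and the propyl chain stays on C6. The new ring runs through C6, O3, N7, C5 and N1 and back to C6, and it carries no formal charge. Comparing the two sides, two bonds form: C5-N1 and O3-C6. Each joins an atom of the one molecule to an atom of the other. N7-O3, C5-N7 and N1-C6 all stand in the new ring, so no bond breaks as drawn. As drawn, from left to right, this step is a 1,3-dipolar cycloaddition of a nitrile oxide to a cyano group. The path runs in one stage.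

Energies and bond orders come in from here. Unless something else is named, an energy here is an electronic energy at B3LYP-D3(BJ)/def2-SVP in the gas phase and a barrier is counted from the complex of the two partners. Bond orders are Wiberg bond orders in the IAO basis. Take the pairs C5 and N1, and O3 and C6, the atoms that the new bonds join. 1% into the stretch of the path in which the bonds change, the electronic energy at B3LYP-D3(BJ)/def2-SVP in the gas phase stands at 14.0 kcal/mol above the complex of the two partners; C5-N1 is 2.37 Å long (bond order 0.07), O3-C6 is 2.53 Å long (0.06).

Where does the transition state lie along the stretch? 32% of the stretch of the path in which the bonds change lies before the transition state.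

How high does it stand? The climb comes out as a barrier of 20.8 kcal/mol in electronic energy above the complex of the two partners at B3LYP-D3(BJ)/def2-SVP in the gas phase. Beside it stands a barrier of 21.2 kcal/mol in electronic energy above the complex of the two partners at ωB97M-V/def2-TZVP//B3LYP-D3(BJ)/def2-SVP in the gas phase.

How far have the two forming bonds come at the transition state? The two forming bonds have made 23% of their change in bond order at the transition state, on average: by that measure (under 40% early, over 60% late) it is early; where it lies on the way, in per cent of the stretch, is another measure.

Past the transition state, which lengths do C5-N1 and O3-C6 reach? 98% into the stretch of the path in which the bonds change, the electronic energy at B3LYP-D3(BJ)/def2-SVP in the gas phase stands at 31.9 kcal/mol below the complex of the two partners; C5-N1 is 1.42 Å long (bond order 1.15), O3-C6 is 1.44 Å long (1.05). The path goes on beyond the point at 98% of that stretch: the energy there is still 12.4 kcal/mol above the minimum at the product end of the path. The step has a reaction energy that comes to -44.3 kcal/mol in electronic energy between the minima at the two ends of the path at B3LYP-D3(BJ)/def2-SVP in the gas phase.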